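In `C[n:8]1[n:3][n:5][c:2](-c2ccccc2C(F)(F)F)[n:4]1>>C[N-:8][N+:4]#[C:2]c1ccccc1C(F)(F)F.[N:3]#[N:5]`, the bonds that have to be broken are C2-N5 and N8-N3, and what has to be made is triple-bond character in C2-N4 and N3-N5, two links between atoms already neighbours in the ring. As drawn, from left to right, this step is a loss of dinitrogen from a 2,5-disubstituted tetrazole to a nitrile imine.

The reactant is a five-membered ring of four nitrogens and one carbon, read round as N8, N3, N5, C2, N4 and back to N8. Two ring atoms carry substituents. N8 bears the methyl group. C2 bears a phenyl ring, and that phenyl ring has a trifluoromethyl group in the ortho position, on the carbon next to the one attached to C2. The nitrogens N3, N5 and N4 carry nothing beyond their ring bonds, and N4 stands between C2 and N8.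

The two bonds that break lie on either side of the neighbouring atoms N3 and N5, so this pair leaves the ring as one piece of the molecule. It departs as dinitrogen, a neutral molecule with a triple bond between N3 and N5. What remains is an open chain of three reacting atoms, with C2 at one end, N4 in the middle and N8 at the other end. In that chain C2 holds the aryl group and a triple bond to N4, N4 bears a formal positive charge, and N8 holds the methyl group and bears a formal negative charge.

Barriers from the reactant at its lowest located minimum, in electronic energy, in the gas phase, on geometries optimised at B3LYP-D3(BJ)/def2-SVP. From B3LYP-D3(BJ)/def2-SVP to B3LYP-D3(BJ)/def2-TZVP this step's barrier goes from 41.7 kcal/mol to 38.3 kcal/mol: by -3.4 kcal/mol. For that change the class's median is -3.5 kcal/mol over 171 steps computed alike; eight of ten lie between -3.8 kcal/mol and -3.1 kcal/mol; this step lies inside that span. Add the class's median to a barrier at B3LYP-D3(BJ)/def2-SVP: in eight of ten or more of these steps the sum lay within 0.4 kcal/mol of the barrier at B3LYP-D3(BJ)/def2-TZVP; on a next step of the class allow for as much. For this step the sum is 38.2 kcal/mol and the barrier at B3LYP-D3(BJ)/def2-TZVP 38.3 kcal/mol: 0.1 kcal/mol apart, within the allowance; with nothing added the two barriers lie 3.4 kcal/mol apart; this step is itself among the 171 steps counted.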